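`Cl/[CH:9]=[CH:4]\[CH:8]=[CH2:7].N#C[C:2]#[CH:5]`

Two new carbon-carbon bonds have to be made here: C7-C5 forms and C9-C2 forms. On the diene `Cl/[CH:9]=[CH:4]\[CH:8]=[CH2:7]`, C7 is the methylene end and C9 is the end that carries the chlorine. On the alkyne `N#C[C:2]#[CH:5]`, C5 is the end with the hydrogen and C2 is the carbon that holds the cyano group. So the chlorine-bearing carbon joins the cyano-bearing carbon, and the two unsubstituted ends join each other. The rest is bookkeeping inside the two partners. C7-C8 drops to a single bond, C4-C9 drops to a single bond, and C8-C4 rises to a double bond. The triple bond C5-C2 ends as the double bond of the new ring. The six reacting atoms form a ring of six at the transition state, and the product is the cyclohexadiene `N#CC1=CCC=C[C@@H]1Cl`, with chlorine and the cyano group on neighbouring carbons.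

What I want from the calculation is a height for this climb. How high is it, and from which starting point is it counted? Does the number stay put when the same geometry is handed to another method?

A convention comes before any number: barriers are counted from the separated molecules; unless something else is named they are given in electronic energy, in the gas phase, at ωB97M-V/def2-TZVP//B3LYP-D3(BJ)/def2-SVP.

Counted that way, the calculation gives a 26.0 kcal/mol barrier in electronic energy above the separated molecules at ωB97M-V/def2-TZVP//B3LYP-D3(BJ)/def2-SVP in the gas phase.

Is there a second place from which to start counting? For this one the calculation gives a 25.7 kcal/mol barrier in electronic energy above the complex of the two partners at ωB97M-V/def2-TZVP//B3LYP-D3(BJ)/def2-SVP in the gas phase.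

How does the distance between the two starting points look at the level that produced the geometry? According to the calculation, counted from the complex of the two partners the barrier in electronic energy at B3LYP-D3(BJ)/def2-SVP in the gas phase is 1.4 kcal/mol higher than counted from the separated molecules. The depth of the complex is no sharp number here: in a double-zeta basis close partners borrow each other's basis functions, and that lowers both the complex and the transition state by a few kcal/mol against the separated molecules.

Now the method. The saddle point was located once, and its energy was then taken again with other methods. The calculation finds that on this one geometry the barrier in electronic energy above the separated molecules in the gas phase comes to 18.7 kcal/mol at B3LYP-D3(BJ)/def2-SVP, 25.2 kcal/mol at M06-2X/def2-TZVP, 16.8 kcal/mol at PBE0-D3(BJ)/def2-SVP, 23.2 kcal/mol at ωB97M-V/def2-SVP and 26.0 kcal/mol at ωB97M-V/def2-TZVP.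

Each of these can be set against the geometry's own level. By the calculation, going from B3LYP-D3(BJ)/def2-SVP to PBE0-D3(BJ)/def2-SVP//B3LYP-D3(BJ)/def2-SVP, in electronic energy in the gas phase, lowers the barrier by 1.8 kcal/mol. Keeping the basis and changing the functional again, going from B3LYP-D3(BJ)/def2-SVP to ωB97M-V/def2-SVP//B3LYP-D3(BJ)/def2-SVP, in electronic energy in the gas phase, raises the barrier by 4.6 kcal/mol. For the remaining comparison the calculation says that going from B3LYP-D3(BJ)/def2-SVP to M06-2X/def2-TZVP//B3LYP-D3(BJ)/def2-SVP, in electronic energy in the gas phase, raises the barrier by 6.6 kcal/mol.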